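Student: What has to happen to the bonds in `N#[C:7][CH2:5][C@H:8](N)[O:6]O>>N[CH:8]=[CH2:5].N#[C:7][O:6]O`, and how high is the barrier of that step?

Tutor: Start with what is made and broken: O6-C7 forms, C5-C7 breaks, C8-O6 breaks, and C8-C5 rises to a double bond. The steps classed with this one are steps that start from one molecule, taken from two public data sets and computed anew; they share one pattern of bonds with it: a carbon-oxygen bond forms, a carbon-carbon bond breaks, a carbon-oxygen bond breaks and a carbon-carbon single bond becomes a double bond. The class takes in which changing bonds share an atom and leaves out all else in a structure; in size the members go up to 10 non-hydrogen atoms.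

Now the molecule. The reactant `N#[C:7][CH2:5][C@H:8](N)[O:6]O` is an open chain of three carbons. C7 is the nitrile carbon, triply bonded to its nitrogen and joined to the methylene carbon C5. C5 is joined in turn to C8, the stereocentre at the other end of the chain. C8 bears an amino group, one hydrogen and a hydroperoxy group bound through O6, and the terminal oxygen of that group carries the hydroxyl hydrogen. At the saddle point the reacting atoms C5, C7, O6 and C8 make a ring of four atoms. The one molecule comes apart into two. In `[CH2:5]=[CH:8]N`, aminoethene, C8 bears the amino group and one hydrogen and has ceased to be a stereocentre, while C5 is a methylene end. In `N#[C:7][O:6]O`, O6 now bears the cyano group and the hydroxyl oxygen.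

Counted from the minimum at the reactant end of the path: electronic energies, gas phase, geometries from B3LYP-D3(BJ)/def2-SVP throughout. This step's barrier is 60.7 kcal/mol at B3LYP-D3(BJ)/def2-SVP and 66.6 kcal/mol at ωB97M-V/def2-TZVP: it moves by +5.9 kcal/mol. Over 343 steps of the class, computed alike, that change has a median of +3.6 kcal/mol; its middle eight tenths run from +0.9 kcal/mol to +6.6 kcal/mol: this step lies inside that span. What carries over to a next step computed alike is the barrier at B3LYP-D3(BJ)/def2-SVP plus the class's median, with an allowance of 3.0 kcal/mol, as an estimate of the barrier at ωB97M-V/def2-TZVP: the sum lay that near in eight of ten or more of the steps counted. Left as it stands, this step's 60.7 kcal/mol at B3LYP-D3(BJ)/def2-SVP lies 5.9 kcal/mol from its barrier at ωB97M-V/def2-TZVP; once the median is added the distance is 2.3 kcal/mol (the sum: 64.3 kcal/mol): within the allowance. The 343 steps counted include this step.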